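At the reactant end of the path lies `C[N:1]1[CH2:9][C@:7](C)(c2ccc(F)cc2)[C:6]1=O`, a four-membered ring built from N1, C9, C7 and C6. N1 carries a methyl group and is joined to the carbonyl carbon C6 on one side and to the methylene carbon C9 on the other. C7 stands between C9 and C6 and carries two further groups, a methyl group and a para-fluorophenyl group, so it has no hydrogen. The ring is intact here: every one of its four bonds stands as drawn.

The whole change is drawn as `C[N:1]1[CH2:9][C@:7](C)(c2ccc(F)cc2)[C:6]1=O>>C[N:1]=[C:6]=O.C[C:7](c1ccc(F)cc1)=[CH2:9]`. The step drawn here, read from left to right, is a [2+2] cycloreversion of a beta-lactam to an alkene and an isocyanate. Two bonds break, C7-C6 and C9-N1, and they lie opposite each other in the ring. The other two ring bonds stay, so the ring gives two molecules. N1 and C6 remain joined in the isocyanate `C[N:1]=[C:6]=O`, where the carbonyl oxygen stays on C6 and the methyl group stays on N1. C7 and C9 remain joined in the alkene `[CH2:9]=[C:7](C)c1ccc(F)cc1`, where C9 is a terminal methylene carbon and C7 keeps its methyl and para-fluorophenyl groups. No bond of the para-fluorophenyl group changes in the drawing. C7-C9 rises to a double bond, and N1-C6 rises to a double bond.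

To follow the path, energies and bond orders are needed. Here, unless something else is named, barriers are counted from the minimum at the reactant end of the path and given in electronic energy, in the gas phase, at B3LYP-D3(BJ)/def2-SVP. Throughout, bond orders are Wiberg bond orders in the IAO basis and charges are IAO charges.

The bonds to look at are C7-C6 and C9-N1. 1% into the stretch of the path in which the bonds change, the electronic energy at B3LYP-D3(BJ)/def2-SVP in the gas phase stands at 19.7 kcal/mol above the minimum at the reactant end of the path; C7-C6 is 1.55 Å long (bond order 0.86), C9-N1 is 1.66 Å long (0.90). The path has a single stage. Where does the transition state lie? The transition state is reached at 63% of the stretch of the path in which the bonds change. How high does that saddle point stand? The climb comes out as a 55.5 kcal/mol barrier above the minimum at the reactant end of the path, in electronic energy at B3LYP-D3(BJ)/def2-SVP in the gas phase. Beside it stands a 58.3 kcal/mol barrier above the minimum at the reactant end of the path, in electronic energy at ωB97M-V/def2-TZVP//B3LYP-D3(BJ)/def2-SVP in the gas phase. Is the transition state early or late? Early or late is judged here by the bond orders: on average the two breaking bonds have come 63% of their way at the transition state (early under 40%, late over 60%), which makes it late; the place on the way, in per cent of the stretch, is a second measure. Which lengths and bond orders do C7-C6 and C9-N1 have at the transition state? 63% into the stretch of the path in which the bonds change, the electronic energy at B3LYP-D3(BJ)/def2-SVP in the gas phase stands at 55.5 kcal/mol above the minimum at the reactant end of the path; C7-C6 is 1.94 Å long (bond order 0.41), C9-N1 is 2.18 Å long (0.27).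

The next look goes to C9-N1 and C7-C6 once more. 77% into that stretch the energy stands at 51.9 kcal/mol; C7-C6 is 2.09 Å long (bond order 0.22), C9-N1 is 2.26 Å long (0.10). The path goes on beyond the point at 77% of that stretch: the energy there is still 45.2 kcal/mol above the minimum at the product end of the path. The step carries a 6.7 kcal/mol reaction energy between the minima at the two ends of the path, in electronic energy at B3LYP-D3(BJ)/def2-SVP in the gas phase.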